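The reactant is an open-chain ether: one oxygen joins a crotyl group to a vinyl group that carries a cyclopropyl ring at its outer carbon. The product is an aldehyde with a terminal vinyl group, a methyl branch and the cyclopropyl ring kept intact. The labelled reaction is `C/[CH:6]=[CH:4]/[CH2:2][O:7]/[CH:5]=[CH:8]/C1CC1>>C[C@H:6]([CH:4]=[CH2:2])[C@@H:8](C1CC1)[CH:5]=[O:7]`. In this step C8-C6 forms and O7-C2 breaks, and the reacting atoms make up a six-membered ring of boat shape at the transition state.

The Wiberg bond orders (IAO basis, at B3LYP-D3(BJ)/def2-SVP) of the bonds that change, each at the reactant end of the path, at the transition state and at the product end: C8-C6 0.00, 0.26, 0.95; O7-C2 0.94, 0.31, 0.00; C5-O7 1.07, 1.47, 1.93; C2-C4 1.02, 1.47, 1.97; C8-C5 1.80, 1.44, 0.97; C4-C6 1.92, 1.48, 1.01. O7-C2 is the bond from the ether oxygen to the allylic methylene group, and C8-C6 joins the cyclopropyl-bearing carbon to the methyl-bearing carbon; at the transition state O7-C2, which breaks, has gone through 67% of its change in bond order, the most among the bonds that form or break, and C8-C6, which forms, through 27%, the least. Over the bonds that form or break (C8-C6 and O7-C2), and not over those that only change their order, the synchronicity at the transition state comes to 0.58; at 1 all of them would have gone through the same share of their change in bond order.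

Again reactant end, transition state, product end of the path: the labelled atoms' IAO charges, at B3LYP-D3(BJ)/def2-SVP, in e: C8 -0.22, -0.18, -0.15; C5 0.05, 0.15, 0.27; O7 -0.33, -0.44, -0.38; C2 -0.04, -0.15, -0.30; C4 -0.16, -0.17, -0.12; C6 -0.12, -0.06, -0.08. C2 is the methylene carbon that ends as the terminal carbon of the new vinyl group, and O7 is the ether oxygen that ends as the oxygen of the aldehyde; on the way to the transition state C2 and O7 have become more negative by 0.11 e and 0.11 e: the two largest such shifts among the labelled atoms. C5 is the vinyl carbon bonded to the oxygen, placed between O7 and C8, and it ends as the carbon of the aldehyde group; on the way to the transition state C5 has become more positive by 0.10 e: the largest such shift among the labelled atoms. The Wiberg orders of an atom's own changing bonds, summed at the reactant end of the path, then at the transition state, then at the product end: C2 (O7-C2 and C2-C4): 1.96, 1.78, 1.97, with its lowest value at the transition state; O7 (O7-C2 and C5-O7): 2.01, 1.78, 1.93, with its lowest value at the transition state; C5 (C5-O7 and C8-C5): 2.87, 2.91, 2.90, with less than 0.10 between the three. For the passage of the ether through the boat-shaped ring of reacting atoms, the calculation gives a barrier in electronic energy above the reactant at its lowest located minimum at ωB97M-V/def2-TZVP//B3LYP-D3(BJ)/def2-SVP in the gas phase that comes to 35.6 kcal/mol.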